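`[Pd:6]([Br:5])([CH2:3][CH2:4]c1nnc(cc1)N1CCN(C)CCC1)<-[C:2]1N(C)C(=C(C)N1C)C`

A: Both sides of this step keep the six-membered diazine ring on C4 and the seven-membered ring attached to it through nitrogen, with a methyl on its second nitrogen.

B: The step reads `[Pd:6]([Br:5])([CH2:3][CH2:4]c1nnc(cc1)N1CCN(C)CCC1)<-[C:2]1N(C)C(=C(C)N1C)C>>[PdH:6]<-1(<-[C:2]2N(C(=C(C)N2C)C)C)(<-[CH:4](=[CH2:3]1)c1ccc(nn1)N1CCN(CCC1)C)[Br:5]`. C3 is a methylene on Pd6, and its neighbour C4 carries the diazine ring and H4. At the start Pd6 holds a tetramethyl imidazolylidene carbene and bromide.

A: By the drawing, Pd6-H4 forms, and C4-H4 breaks; C4 joins Pd6 as part of the bound alkene. At the start H4 and C4 are held by Pd6 in an agostic contact, which the drawing does not show.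

B: The drawing shows a beta-hydride elimination at palladium.

A: Where do the numbers come from?

B: The neural network potential OrbMol v2 produced both geometries and energies.

A: A blind forecaster saw the structures, the kind of step and a remark on the starting form, and no number. It judged the start already primed, with the carbon-hydrogen bond stretched against the metal, and reasoned that little remained beyond sliding H4 onto Pd6. It took C3 opposite the carbene as two strong donors in mutual opposition, a pairing that weakened the Pd6-C3 bond and raised the start. It counted the electron-rich carbene as keeping the metal able to donate into the breaking bond. It thought the hydride would sit comfortably opposite the weak bromide, the alkene would ease the opposition at the carbene, and the electron-poor diazine ring would accept back-donation and steady the product, though the amino group would temper that effect. Against this it weighed the loss of a full carbon-hydrogen bond, which in its view left the product slightly uphill behind a small barrier. It pictured a late saddle near the product in energy, with Pd6-H4 almost finished and C4-H4 well stretched.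

B: OrbMol v2 aims to copy ωB97M-V/def2-TZVPD; a small network trained at this level on similar steps corrected its electronic energies.

A: Then the energies come first, and the forecaster's two commitments on them.

B: Numbers mean gas-phase electronic energy, measured from the starting minimum. The calculation gives a saddle point 1.6 kcal/mol above the start. The path started from one initial conformer. On the barrier the forecaster said 6.0 kcal/mol, which is 4.4 kcal/mol too high. The end lies 4.3 kcal/mol below the start. The guess of 3.0 kcal/mol for the end minus the start turned out 7.3 kcal/mol too high.

A: Now the hydrogen, the atom this step is about.

B: C4-H4 is 1.20 Å in the reactant form and 1.62 Å in the transition structure. On C4-H4 in the transition structure the forecaster gave 1.54 Å, which is 0.08 Å too short.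

A: Its partner on the metal comes next.

B: Pd6-H4 runs from 1.57 Å at the saddle to 1.54 Å in the product form. On Pd6-H4 at the saddle the forecaster named 1.59 Å, which is 0.02 Å too long.

A: Both saddle distances from the forecast are now on the table, and the frame around the metal follows.

B: Pd6-C4 is 2.27 Å in the reactant form and 2.22 Å at the transition state. Pd6-C3 is 2.11 Å in the transition state, against 2.01 Å in the reactant form and 2.26 Å in the product form. At the saddle point C3-C4 is 1.41 Å; it is 1.49 Å in the reactant form and 1.36 Å in the product form.

A: Then the two ligands that stay on the metal through the whole step. Pd6-C2 passes from 2.09 Å in the reactant form to 2.04 Å at the saddle and to 1.98 Å in the product form. Pd6-Br5 passes from 2.45 Å in the reactant form to 2.51 Å at the saddle and to 2.55 Å in the product form. At the saddle point the angle C2-Pd6-H4 is 93°, in the product form 81°.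

B: Two cautions and a note on the arrangement belong beside all of this. In one direction, forward or back, the barrier lies near the method's error. Zero-point energy is left out of the electronic energies, while a hydrogen moves in this step. On Pd6, C3 lies opposite C2 at the start and the former H4 opposite Br5 at the end; forms with the ligands rearranged were left out.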